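You ask: how high is the barrier of this step, `C/[CH:8]=[CH:2]/[CH:9]=[CH:1]/Cl.CCC[CH:3]=[O:7]>>CCC[C@H:3]1[C@H:1](Cl)[CH:9]=[CH:2][C@H:8](C)[O:7]1`, and how much does that number depend on the level of theory?

Let us start with the bonds. Two bonds have to be made, C1-C3 and C8-O7. Nothing comes apart outright. C3-O7 drops to a single bond, C1-C9 drops to a single bond, C2-C8 drops to a single bond, and C9-C2 rises to a double bond. Read along the chain, C8 carries the methyl group, C1 carries the chlorine, and C2 and C9 lie between them. C3 carries the propyl group and is bonded to the oxygen O7. The drawn product is a six-membered ring of O7, C3, C1, C9, C2 and C8, with one double bond left in it, C9-C2.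

As drawn, from left to right, this step is a hetero-Diels-Alder reaction of a diene with a heterodienophile.

The saddle point of this step and the minima on both sides were optimised at B3LYP-D3(BJ)/def2-SVP in the gas phase. At that saddle point the reacting atoms form a ring of six atoms, and its shape is exo, with propyl as the reference group.

Three questions are open now. How high does the saddle point lie above the separated molecules? What energy separates the two sides of the step? And how far do these numbers differ at other levels, on those same geometries?

Before any number arrives, one convention: unless the sentence names something else, read every energy as electronic energy at B3LYP-D3(BJ)/def2-SVP in the gas phase and every barrier as measured from the separated molecules. At the level of the geometries, the step has a 19.8 kcal/mol barrier above the separated molecules, in electronic energy at B3LYP-D3(BJ)/def2-SVP in the gas phase. For the two sides, the calculation finds a reaction energy of -26.3 kcal/mol between the separate, relaxed molecules of the two sides, in electronic energy at B3LYP-D3(BJ)/def2-SVP in the gas phase.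

Next we keep the functional and change the basis set, with single points on those geometries. This level gives the step a 23.5 kcal/mol barrier above the separated molecules, in electronic energy at B3LYP-D3(BJ)/def2-TZVP//B3LYP-D3(BJ)/def2-SVP in the gas phase. Its value for the two sides is a reaction energy of -19.6 kcal/mol between the separate, relaxed molecules of the two sides, in electronic energy at B3LYP-D3(BJ)/def2-TZVP//B3LYP-D3(BJ)/def2-SVP in the gas phase. In electronic energy in the gas phase, the change from B3LYP-D3(BJ)/def2-SVP to B3LYP-D3(BJ)/def2-TZVP//B3LYP-D3(BJ)/def2-SVP raises the barrier, counted from the separated molecules, by 3.7 kcal/mol.

Now both functional and basis set change. The step here has a 22.4 kcal/mol barrier above the separated molecules, in electronic energy at M06-2X/6-31G(d)//B3LYP-D3(BJ)/def2-SVP in the gas phase. For the two sides there is a reaction energy of -32.8 kcal/mol between the separate, relaxed molecules of the two sides, in electronic energy at M06-2X/6-31G(d)//B3LYP-D3(BJ)/def2-SVP in the gas phase. In electronic energy in the gas phase, the change from B3LYP-D3(BJ)/def2-SVP to M06-2X/6-31G(d)//B3LYP-D3(BJ)/def2-SVP raises the barrier, counted from the separated molecules, by 2.6 kcal/mol.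

The last level returns to the basis set of the second one, under another functional. On those same geometries, the step has a 27.2 kcal/mol barrier above the separated molecules, in electronic energy at ωB97X-D/def2-TZVP//B3LYP-D3(BJ)/def2-SVP in the gas phase. The two sides stand at a reaction energy of -25.2 kcal/mol between the separate, relaxed molecules of the two sides, in electronic energy at ωB97X-D/def2-TZVP//B3LYP-D3(BJ)/def2-SVP in the gas phase. In electronic energy in the gas phase, the change from B3LYP-D3(BJ)/def2-SVP to ωB97X-D/def2-TZVP//B3LYP-D3(BJ)/def2-SVP raises the barrier, counted from the separated molecules, by 7.4 kcal/mol.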